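Start with what you can read off the drawing, `COC[N:2]=[N+:9]=[N-:8].CO/[CH:4]=[CH:5]/C>>COC[N:2]1[N:9]=[N:8][C@H:5](C)[C@H:4]1OC`. N2 carries a methoxymethyl group, and N8 is the bare end of the nitrogen chain. C4 carries a methoxy group and C5 carries a methyl group. What has to change? N2-C4 forms, N8-C5 forms, and a ring of five atoms closes. C4-C5 drops to a single bond, and N2-N9 drops to a single bond.

The step drawn here, read from left to right, is a 1,3-dipolar cycloaddition of an azide to an alkene.

What would you expect from these structures? The forecaster reasoned that this azide would be a sluggish partner for an alkene. It thought the methoxy group would help somewhat through electron donation. It judged that the methyl group would add drag. It reasoned that exchanging pi bonds for new ring bonds would release energy. It expected the adjacent nitrogen lone pairs and the lost conjugation between oxygen and alkene to cost some of that energy.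

Before the first number, fix your terms: energies are given in electronic energy at ωB97M-V/def2-TZVP//B3LYP-D3(BJ)/def2-SVP in the gas phase and a barrier is counted from the separated molecules, unless something else is named. How high is the climb? The calculation arrives at a barrier that comes to 20.1 kcal/mol in electronic energy above the separated molecules at ωB97M-V/def2-TZVP//B3LYP-D3(BJ)/def2-SVP in the gas phase. On that height, the blind forecast of 22.0 kcal/mol for the barrier in electronic energy above the separated molecules at ωB97M-V/def2-TZVP//B3LYP-D3(BJ)/def2-SVP in the gas phase proved 1.9 kcal/mol too high, which counts as a hit.

Now change the kind of energy. Zero-point energy is the vibrational energy that a molecule keeps even at absolute zero. With it you reach a barrier that comes to 21.1 kcal/mol in electronic energy with zero-point energy above the separated molecules at ωB97M-V/def2-TZVP//B3LYP-D3(BJ)/def2-SVP in the gas phase. Enthalpy brings a barrier that comes to 20.5 kcal/mol in enthalpy above the separated molecules at ωB97M-V/def2-TZVP//B3LYP-D3(BJ)/def2-SVP in the gas phase. Turn to free energy and you meet a barrier that comes to 33.9 kcal/mol in free energy (harmonic, 1 atm) above the separated molecules at ωB97M-V/def2-TZVP//B3LYP-D3(BJ)/def2-SVP in the gas phase. Treat the low modes after Grimme and you have a barrier that comes to 34.5 kcal/mol in free energy (low modes after Grimme, 1 atm) above the separated molecules at ωB97M-V/def2-TZVP//B3LYP-D3(BJ)/def2-SVP in the gas phase. Change the standard state and the harmonic treatment gives a barrier that comes to 32.0 kcal/mol in free energy (harmonic, 1 M) above the separated molecules at ωB97M-V/def2-TZVP//B3LYP-D3(BJ)/def2-SVP in the gas phase. The same change with Grimme's treatment gives a barrier that comes to 32.6 kcal/mol in free energy (low modes after Grimme, 1 M) above the separated molecules at ωB97M-V/def2-TZVP//B3LYP-D3(BJ)/def2-SVP in the gas phase.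

And the method? Keep the geometries and swap it.

With the saddle point and the minima on both sides kept as optimised at B3LYP-D3(BJ)/def2-SVP, the barrier in electronic energy above the separated molecules in the gas phase comes to 13.0 kcal/mol at B3LYP-D3(BJ)/def2-SVP, 11.9 kcal/mol at B3LYP-D3(BJ)/6-31G(d), 22.9 kcal/mol at M06-2X/def2-TZVP, 17.3 kcal/mol at ωB97X-D/def2-SVP and 20.1 kcal/mol at ωB97M-V/def2-TZVP. Now take the shifts in turn. Set against B3LYP-D3(BJ)/def2-SVP, B3LYP-D3(BJ)/6-31G(d)//B3LYP-D3(BJ)/def2-SVP lowers the barrier, counted from the separated molecules, by 1.1 kcal/mol; both barriers are in electronic energy in the gas phase. Next, set against B3LYP-D3(BJ)/def2-SVP, ωB97X-D/def2-SVP//B3LYP-D3(BJ)/def2-SVP raises the barrier, counted from the separated molecules, by 4.3 kcal/mol; both barriers are in electronic energy in the gas phase. Lastly, set against B3LYP-D3(BJ)/def2-SVP, M06-2X/def2-TZVP//B3LYP-D3(BJ)/def2-SVP raises the barrier, counted from the separated molecules, by 9.9 kcal/mol; both barriers are in electronic energy in the gas phase.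

What about a solvent? Going from the gas phase to a conductor-like polarizable continuum model of toluene at B3LYP-D3(BJ)/def2-SVP, in electronic energy, moves the barrier, counted from the separated molecules, by 0.5 kcal/mol: the two values count as about the same. Next, going from the gas phase to the SMD (solvation model based on density) continuum model of toluene at B3LYP-D3(BJ)/def2-SVP, in electronic energy, moves the barrier, counted from the separated molecules, by 1.0 kcal/mol: the two values count as about the same. Then, going from the gas phase to a conductor-like polarizable continuum model of acetonitrile at B3LYP-D3(BJ)/def2-SVP, in electronic energy, moves the barrier, counted from the separated molecules, by 0.8 kcal/mol: the two values count as about the same. Finally, going from the gas phase to the SMD (solvation model based on density) continuum model of acetonitrile at B3LYP-D3(BJ)/def2-SVP, in electronic energy, moves the barrier, counted from the separated molecules, by 0.8 kcal/mol: the two values count as about the same.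

Where does the step lead? The separate molecules stand at a reaction energy that comes to -34.4 kcal/mol in electronic energy between the separate, relaxed molecules of the two sides at ωB97M-V/def2-TZVP//B3LYP-D3(BJ)/def2-SVP in the gas phase. For the energy of the whole step, the blind forecast of -21.0 kcal/mol for the reaction energy in electronic energy between the separate, relaxed molecules of the two sides at ωB97M-V/def2-TZVP//B3LYP-D3(BJ)/def2-SVP in the gas phase proved 13.4 kcal/mol too high. The path shows a reaction energy that comes to -28.8 kcal/mol in electronic energy between the minima at the two ends of the path at ωB97M-V/def2-TZVP//B3LYP-D3(BJ)/def2-SVP in the gas phase. Its ends also give a reaction energy that comes to -23.8 kcal/mol in electronic energy between the minima at the two ends of the path at B3LYP-D3(BJ)/def2-SVP in the gas phase.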